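The bonds to be made and broken are labelled in the reaction `ClC(Cl)(Cl)[C:4]([O:6][C@H:1](c1ccoc1)[CH:9]=[CH2:7])=[NH:5]>>ClC(Cl)(Cl)[C:4](=[O:6])[NH:5][CH2:7]/[CH:9]=[CH:1]/c1ccoc1`: N5-C7 forms and O6-C1 breaks. The step drawn here, read from left to right, is a [3,3]-sigmatropic rearrangement of an allylic imidate to an amide (the Overman type). The reactant is an allylic imidate built on C4, which carries a trichloromethyl group, a double bond to N5 and a single bond to O6. N5 bears one hydrogen and has no other substituent. O6 links C4 to C1, a stereocentre that bears one hydrogen, a furan ring attached at a carbon beta to the ring oxygen, and a vinyl group in which C9 is double-bonded to the terminal methylene carbon C7. The atoms N5, C4, O6, C1, C9 and C7 make up an open chain, and the new bond N5-C7 joins its two ends. In the same step, C4-O6 rises to a double bond and N5-C4 drops to a single bond, which turns C4 into the carbonyl carbon of an amide. C1-C9 rises to a double bond and C9-C7 drops to a single bond. The product is an amide in which N5 is bonded to C4 and to the methylene carbon C7. C7 is attached to C9, and the double bond between C9 and C1 is drawn trans, with C7 and the furan ring on opposite sides. C1, a stereocentre in the reactant, is an alkene carbon in the product. As its zero a barrier has the reactant at its lowest located minimum; a solvent model enters by single points alone, on the geometries optimised in the gas phase; one level serves throughout, B3LYP-D3(BJ)/def2-SVP, and the energies are electronic. This step's barrier stands at 23.9 kcal/mol in the gas phase and at 20.2 kcal/mol in a conductor-like polarizable continuum model of acetonitrile, and the shift is -3.7 kcal/mol. Taking the 395 counted steps of the class together, a median shift of -1.9 kcal/mol is found, and a span of -3.3 kcal/mol to -0.4 kcal/mol for eight of ten; this step belongs to those counted and lies below that span. As for a further step of this class, take 1.9 kcal/mol off the value in the gas phase, and the result estimates that step's barrier in the conductor-like model of acetonitrile; the margin that goes with the estimate is 1.5 kcal/mol (so far does the span reach from its median); the margin is on the shift alone, not on how true the continuum model is; more than half of the median shift is margin here (1.5 kcal/mol of 1.9 kcal/mol): the direction carries to a further step, the size much less so. This step's barrier by the rule is 23.9 kcal/mol less 1.9 kcal/mol, which is 22.0 kcal/mol, while the conductor-like model of acetonitrile gives 20.2 kcal/mol; the gap, 1.8 kcal/mol, lies outside the margin; without the 1.9 kcal/mol of the rule the gap is 3.7 kcal/mol. The path computed for this step runs through the chair saddle point.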